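The problem: for the step `C=C[N:1]([C-:3]=[NH2+])[CH:2](C)C>>C=C/[N:1]=[C:3](\N)[CH:2](C)C`, how high is the barrier above the reactant, and what is the reaction energy? The convention for the answer is given next.

The energies are electronic energies at B3LYP-D3/TZVP in the gas phase, each side as the set optimised it: the energies and the saddle point come from the RGD1 data set, which assigned the saddle point to this reaction with a trained classifier and reports no path followed from it at a DFT level. Ours are the bond orders (Wiberg, IAO basis) and the IAO charges, at B3LYP-D3(BJ)/def2-SVP on the set's geometries.

Which bonds change? In the reactant the isopropyl carbon C2 is bonded to N1, and N1 is bonded to C3, which is drawn with a negative formal charge next to a positively charged nitrogen. In the product C2 is bonded to C3. So C2-N1 breaks and C2-C3 forms. The three reacting atoms make a ring of three atoms at the transition state.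

What would one expect of the barrier? The forecaster reasoned that the vinyl group on N1 should make C3 readier to receive the migrating carbon. It reasoned that the amino group should stabilise the reactant and resist the shift. The forecaster thought that a secondary carbon would tolerate the positive charge building on C2. It expected a cost all the same, because the migrating carbon would have to bind two centres at once with poor overlap.

What would one expect of the geometry? The forecaster pictured an unsymmetrical bridge, and it expected both bonds to be stretched beyond normal single bonds.

How high is the barrier? The calculation gives a barrier of 58.9 kcal/mol above the reactant. On the barrier: the blind forecast of 28.0 kcal/mol for the barrier came out 30.9 kcal/mol too low.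

What does the bridge look like? The calculation gives C2-C3 at 2.08 Å and C2-N1 at 2.04 Å at the transition state. On the forming bond: the forecast of 2.15 Å for C2-C3 came out 0.07 Å too long, which counts as a hit. On the breaking bond: the forecast of 1.95 Å for C2-N1 came out 0.09 Å too short, which counts as a hit. The bond orders there come out as a C2-C3 bond order of 0.39 and a C2-N1 bond order of 0.41.

What is the energy of the product side? The calculation gives a reaction energy that comes to -33.7 kcal/mol. For the way back it gives a reverse barrier of 92.7 kcal/mol above the product.

The answer: a barrier of 58.9 kcal/mol above the reactant at B3LYP-D3/TZVP; a reaction energy of -33.7 kcal/mol at B3LYP-D3/TZVP.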